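Exam question: trace the step `C[C:8]#[N+:1][CH2-:9].CCC/[CH:6]=[CH:2]/C>>CCC[C@@H:6]1[CH2:9][N:1]=[C:8](C)[C@H:2]1C` along its path, and state where its transition state lies and how high it stands.

Two bonds have to be made, C8-C2 and C9-C6, and none is drawn as broken. C2-C6 drops to a single bond. On the left, `C[C:8]#[N+:1][CH2-:9]` is a chain that runs from a methyl group through C8 and N1 to C9, the methylene end. C8 and N1 share a triple bond, N1 carries a formal positive charge and C9 a formal negative charge. Its partner is `CCC/[CH:6]=[CH:2]/C`, in which C2 bears a methyl group, C6 bears a propyl group, and the two share a double bond. On the right stands `CCC[C@@H:6]1[CH2:9][N:1]=[C:8](C)[C@H:2]1C`, whose drawn ring has five members. Going round that ring one meets C8, N1, C9, C6 and C2, with a double bond joining N1 to C8, and the drawing carries no formal charges. Each end of the chain thus takes one alkene carbon: C8 pairs with C2 and C9 pairs with C6, so the methyl group on C8 ends up next to the methyl-bearing C2, and the propyl-bearing C6 is joined to the methylene carbon.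

The step drawn here, read from left to right, is a 1,3-dipolar cycloaddition of a nitrile ylide to an alkene.

The path itself now has to be followed. The setting, unless another is named: electronic energy, B3LYP-D3(BJ)/def2-SVP, the gas phase, with a barrier measured from the complex of the two partners. By bond order is meant the Wiberg bond order in the IAO basis, by charge the IAO charge. The path has a single stage.

The atoms to watch are C8 with C2, and C9 with C6. Once 4% of the stretch of the path in which the bonds change lies behind, the electronic energy at B3LYP-D3(BJ)/def2-SVP in the gas phase has come to 6.1 kcal/mol above the complex of the two partners; C8-C2 measures 2.73 Å (bond order 0.06), C9-C6 measures 2.91 Å (0.05).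

Where does the transition state lie? The transition state comes at 38% of the stretch of the path in which the bonds change.

By bond order, how far has the change in C8-C2 and C9-C6 gone at that point? The two forming bonds have made 24% of their change in bond order at the transition state, on average: by that measure (under 40% early, over 60% late) it is early; where it lies on the way, in per cent of the stretch, is another measure.

How high does that point stand? The calculation gives a barrier of 10.3 kcal/mol above the complex of the two partners, in electronic energy at B3LYP-D3(BJ)/def2-SVP in the gas phase. Beside it stands a barrier of 12.2 kcal/mol above the complex of the two partners, in electronic energy at ωB97M-V/def2-TZVP//B3LYP-D3(BJ)/def2-SVP in the gas phase.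

At the transition state the atoms to read again are C8, C2, C9 and C6. Once 38% of the stretch of the path in which the bonds change lies behind, the electronic energy at B3LYP-D3(BJ)/def2-SVP in the gas phase has come to 10.3 kcal/mol above the complex of the two partners; C8-C2 measures 2.42 Å (bond order 0.23), C9-C6 measures 2.50 Å (0.24). The point at 38% of that stretch is not the path's end: its energy stands 75.6 kcal/mol above the minimum at the product end of the path. The step as a whole has a reaction energy that comes to -65.3 kcal/mol between the minima at the two ends of the path, in electronic energy at B3LYP-D3(BJ)/def2-SVP in the gas phase. On the same geometries the more reliable ωB97M-V/def2-TZVP gives this step a reaction energy of -73.4 kcal/mol.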